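Notes to self on this step. In `[CH3:3][CH2:6]O` a hydroxyl group sits on C6, which also bears H6, and next door C3 is a methyl carbon bearing H3. In `N/[CH:5]=[N:9]\N` C5 bears an amino group and is double-bonded to N9, and N9 bears an amino group of its own. The whole step as drawn: `O[CH2:6][CH3:3].N/[N:9]=[CH:5]\N>>O[CH:6]=[CH2:3].N[NH:9][CH2:5]N`. H6-C5 and H3-N9 form; C6-H6 and C3-H3 break. C6-C3 rises to a double bond and C5-N9 drops to a single bond. The reacting atoms make a ring of six atoms at the transition state. So H6 goes from C6 to C5, and H3 goes from C3 to N9.

The forecaster reasoned that the hydroxyl oxygen on C6 would make H6 hydride-like and that C5 would be the natural place for it. It reasoned that H3 on the methyl carbon would be a poor leaving hydrogen and would move only as N9 became basic. From the structures one would expect two stages through one saddle: the transfer from C6 to C5, then the one from C3 to N9. The forecaster reasoned that an uphill step with a strong bond at C3 should have a late transition state. It expected C6-H6 to change before H6-C5. The forecaster reasoned that breaking C3-H3 and creating an enol should decide the height of the barrier.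

Now the path. Barriers are counted from the complex of the two partners; unless something else is named they are given in electronic energy, in the gas phase, at B3LYP-D3(BJ)/def2-SVP. By bond order is meant the Wiberg bond order in the IAO basis.

Begin with the bonds at H6 and H3: at 3% of the stretch of the path in which the bonds change the electronic energy at B3LYP-D3(BJ)/def2-SVP in the gas phase is 33.8 kcal/mol above the complex of the two partners, with H6-C5 at 1.90 Å (bond order 0.05), H3-N9 at 1.86 Å (0.05), C6-H6 at 1.11 Å (0.90), C3-H3 at 1.09 Å (0.90). At H6, H6-C5 is half changed at 47% of the stretch of the path in which the bonds change, and C6-H6 is half changed at 47% of that stretch. Next, at H3, H3-N9 is half changed at 63% of that stretch, and C3-H3 is half changed at 62% of that stretch. The sequence: the blind forecast that C6-H6 would change before H6-C5 along the path stays open: the calculation does not settle it.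

Where does the transition state lie? The transition state lies at 58% of the stretch of the path in which the bonds change. Now the bonds at H6 and H3 again: at 58% of the stretch of the path in which the bonds change the electronic energy at B3LYP-D3(BJ)/def2-SVP in the gas phase is 70.0 kcal/mol above the complex of the two partners, with H6-C5 at 1.22 Å (bond order 0.66), H3-N9 at 1.44 Å (0.35), C6-H6 at 1.62 Å (0.27), C3-H3 at 1.27 Å (0.57).

The point at 58% of that stretch is not the path's end: its energy stands 41.1 kcal/mol above the minimum at the product end of the path. The step carries a reaction energy in electronic energy between the minima at the two ends of the path at B3LYP-D3(BJ)/def2-SVP in the gas phase that comes to 28.9 kcal/mol.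

How high is the saddle? The step has to clear a 70.0 kcal/mol barrier in electronic energy above the complex of the two partners at B3LYP-D3(BJ)/def2-SVP in the gas phase. Beside it stands a 76.7 kcal/mol barrier in electronic energy above the complex of the two partners at ωB97M-V/def2-TZVP//B3LYP-D3(BJ)/def2-SVP in the gas phase. On the height, the blind forecast of 50.0 kcal/mol for the barrier in electronic energy above the complex of the two partners at B3LYP-D3(BJ)/def2-SVP in the gas phase lies 20.0 kcal/mol under the calculated value.

How do the bonds at H6 and H3 stand against each other at the saddle? At the transition state, H3-N9 is less advanced than H6-C5, and at the transition state, C3-H3 is less advanced than C6-H6. And its position: the blind forecast that the transition state would be late does not hold: judged by how far the bond changes have come, the transition state is central.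

How many stages does the path run in? The forecast that the path would run in two stages does not hold: the path runs in one stage.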